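`C[N-:8][N+:2]#[C:1]c1ccc([N+](=O)[O-])cc1.Br[C:7]#[CH:9]`

The bonds to be made are C1-C7 and N8-C9, and nothing has to be broken outright, in this reaction: `C[N-:8][N+:2]#[C:1]c1ccc([N+](=O)[O-])cc1.Br[C:7]#[CH:9]>>C[n:8]1[n:2][c:1](-c2ccc([N+](=O)[O-])cc2)[c:7](Br)[cH:9]1`. As drawn, from left to right, this step is a 1,3-dipolar cycloaddition of a nitrile imine to an alkyne. The nitrile imine `C[N-:8][N+:2]#[C:1]c1ccc([N+](=O)[O-])cc1` has a chain of three reacting atoms: C1, N2 and N8. C1 is joined to N2 by a triple bond and carries a phenyl ring, and that ring has a nitro group para to C1. N2 carries a formal positive charge and has no group of its own, just its two neighbours C1 and N8. N8 carries a formal negative charge and a methyl group. The other molecule, `[CH:9]#[C:7]Br`, is bromoacetylene, an alkyne of two carbons: C7 bears the bromine, C9 bears the hydrogen, and a triple bond joins them. The two ends of the chain are the atoms that take up the alkyne. C1 bonds to C7, the carbon with the bromine, and N8 bonds to C9, the carbon with the hydrogen. C1-N2 and C7-C9 are each drawn as a triple bond on the left and as a bond of the new ring on the right. The nitro group stays as it is on the phenyl ring. The product is a pyrazole, a five-membered ring of two neighbouring nitrogens and three carbons. In that ring C1 bears the nitrophenyl group, C7 the bromine, C9 the hydrogen and N8 the methyl group, and the formal charges on N2 and N8 are gone. In this class two molecules meet at the saddle point; level, geometries and harmonic frequencies: B3LYP-D3(BJ)/def2-SVP, gas phase; both barriers count from the separated molecules. Zero-point energy is what a molecule's vibrations keep at absolute zero; a barrier takes in its change from starting point to saddle point. 4.1 kcal/mol in electronic energy, 4.7 kcal/mol with zero-point energy: a correction of +0.6 kcal/mol. 108 reactions of the class are counted: their median correction is +0.8 kcal/mol, and four of five run from +0.5 kcal/mol to +1.1 kcal/mol. A margin of 0.3 kcal/mol around the electronic barrier plus 0.8 kcal/mol took in at least four in five of these reactions: keep it for a further reaction. Here: 4.9 kcal/mol by the sum, 4.7 kcal/mol by the calculation: 0.2 kcal/mol apart, inside the margin.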